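`O[N+:4]1=[C-:7][CH2:3]CN1`

Student: When a paper quotes a barrier for a hydrogen shift like this one, how far does the number depend on the level it was taken at?

Tutor: Begin with the bonds. C3-H3 breaks and C7-H3 forms; nothing else is made or broken outright. The reactant is `O[N+:4]1=[C-:7][CH2:3]CN1`, a five-membered ring in which N4 carries a hydroxyl group and a formal positive charge, and its neighbour C7 carries the formal negative charge and no hydrogen. Next to C7 stands C3, a methylene carbon, and H3 is one of its hydrogens. The hydrogen therefore moves from one carbon to the adjacent one. In the product `O[N:4]1NC[CH:3]=[CH:7]1` the formal charges are gone. N4-C7 drops to a single bond, and C7-C3 rises to a double bond. At the saddle point C3, H3 and C7 make up a three-membered ring of reacting atoms, while N4-C7 lies outside that ring.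

The saddle point and the minima on both sides of it were optimised at B3LYP-D3(BJ)/def2-SVP in the gas phase, and every other level is a single point on those structures. That leaves three questions. What does the dispersion term do to the barrier? What does going to a different level do to it? And how high is the barrier in each case?

Before any energy, the convention: what follows is electronic energy at B3LYP-D3(BJ)/def2-SVP in the gas phase wherever nothing else is named, with each barrier counted from the minimum at the reactant end of the path.

Take the dispersion term to start with. For this hydrogen shift, at B3LYP-D3(BJ)/def2-SVP, in electronic energy, the D3(BJ) dispersion term moves the barrier, counted from the minimum at the reactant end of the path, by 0.1 kcal/mol, which counts as about the same.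

Then comes the change of level on the same structures. Here, set against B3LYP-D3(BJ)/def2-SVP, M06-2X/def2-TZVP//B3LYP-D3(BJ)/def2-SVP moves the barrier, counted from the minimum at the reactant end of the path, by 0.3 kcal/mol, which counts as about the same, both in electronic energy in the gas phase.

Now the barriers themselves, in the same order of levels. The geometry's own level yields a barrier in electronic energy above the minimum at the reactant end of the path at B3LYP-D3(BJ)/def2-SVP in the gas phase that comes to 37.7 kcal/mol. With the dispersion term left out, the calculation has a barrier in electronic energy above the minimum at the reactant end of the path at B3LYP/def2-SVP//B3LYP-D3(BJ)/def2-SVP in the gas phase that comes to 37.7 kcal/mol. The third level returns a barrier in electronic energy above the minimum at the reactant end of the path at M06-2X/def2-TZVP//B3LYP-D3(BJ)/def2-SVP in the gas phase that comes to 38.0 kcal/mol.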